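A: The forecaster could see the structures and which bonds change, and it could see no number from the calculation. The reaction as drawn is `C1N(C(=O)c2c[n:8]c3n(c(cs3)C)c2=O)CCN(C1)c1ccc(OC)cc1.C(=C)[CH2:9][Br:4]>>c1c(ccc(OC)c1)N1CCN(CC1)C(c1c(n2c(scc2C)[n+:8](c1)[CH2:9]C=C)=O)=O.[Br-:4]`.

A: The step is a halide displacement at carbon by the ring nitrogen of a pyridine-type ring.

B: What changes in the drawing?

A: N8-C9 forms and C9-Br4 breaks. In the product N8 bears a formal positive charge and the bromine appears as bromide.

B: What did the forecaster make of those charges?

A: The forecaster reasoned that two neutral molecules give a cation and a bromide anion here. It expected that separating those charges should cost energy. It thought that only their mutual attraction and the polarisability of the substrate would stabilise them.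

B: Was anything expected to help?

A: The forecaster judged that the allyl group should lower the barrier somewhat, and it thought bromide a good leaving group. It also reasoned that the large polar substrate should pull the energy down a little.

B: And the nucleophile?

A: The forecaster judged N8 a moderate nucleophile. It reasoned that the ring carbonyl and the carboxamide would withdraw electron density, and that donation from the ring nitrogen and sulfur would partly restore it.

B: What shape of transition state was expected?

A: The forecaster expected a greatly stretched carbon-bromine bond, since considerable charge transfer should be needed before the energy turns over. It pictured the forming nitrogen-carbon bond as longer than a finished one but substantially developed.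

B: Now the calculation. What are its terms?

A: The origin of the coordinates and energies is OrbMol v2 (a neural network potential). Gas-phase electronic energy is meant, counted from the isolated molecules, where nothing else is named. GFN2-xTB gave charges and Wiberg bond orders.

B: How high is the step?

A: The calculation yields a barrier that comes to 30.4 kcal/mol. The blind guess of 20.0 kcal/mol for the barrier lay 10.4 kcal/mol too low. The barrier is that of one starting conformer.

B: How far have the two bonds changed at the transition state?

A: The saddle point carries N8-C9 with a bond order of 0.39 at the saddle point and C9-Br4 with a bond order of 0.42.

B: What about the distances, beginning with the new bond?

A: The product side has an N8-C9 distance of 1.47 Å at the path's product end. The optimised saddle point has N8-C9 measuring 1.89 Å at the transition state. The guess of 2.05 Å for N8-C9 came out 0.16 Å too long.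

B: And the bond to bromine?

A: The reactant side has a C9-Br4 distance of 1.96 Å at the start of the path. The saddle point stretches out to C9-Br4 measuring 2.59 Å in the transition structure. The forecast of 2.47 Å for C9-Br4 lay 0.12 Å too short. The potential was trained to match ωB97M-V/def2-TZVPD.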